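Two bonds have to be made in `FC(F)(F)c1ccc([N:6]=[N+:3]=[N-:5])cc1.c1coc(C[C:9]#[CH:1])n1>>FC(F)(F)c1ccc(-[n:6]2[n:3][n:5][c:9](Cc3ncco3)[cH:1]2)cc1`: N6-C1 and N5-C9. N6 is the azide nitrogen that carries the aromatic ring with the trifluoromethyl group, N5 is the other end of the same chain, and N3 stands between them. C1 is the terminal carbon of the triple bond, the one bearing hydrogen. C9 is its neighbour, joined to the methylene link that leads to the ring holding oxygen and nitrogen. Nothing has to break outright: N3 stays bonded to N5, and C1 stays bonded to C9. The product carries a new five-membered ring.

The step drawn here, read from left to right, is a 1,3-dipolar cycloaddition of an azide to an alkyne.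

What is open is one saddle point and the several numbers attached to it. How high is the barrier to this step? From which starting point is it counted? What becomes of it when the method of calculation changes, and when a medium surrounds the molecules?

The height comes once the terms of the count are named. Here the level is ωB97M-V/def2-TZVP//B3LYP-D3(BJ)/def2-SVP in the gas phase, energies are told in electronic energy and a barrier is measured from the separated molecules, save where something else is named. On that count the step carries a 19.5 kcal/mol barrier above the separated molecules, in electronic energy at ωB97M-V/def2-TZVP//B3LYP-D3(BJ)/def2-SVP in the gas phase.

The path itself begins at a minimum of its own, and the same saddle point then carries a 27.0 kcal/mol barrier above the complex of the two partners, in electronic energy at ωB97M-V/def2-TZVP//B3LYP-D3(BJ)/def2-SVP in the gas phase.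

How far apart do the two zeros lie at the method used for the geometries? Counted from the complex of the two partners the barrier in electronic energy at B3LYP-D3(BJ)/def2-SVP in the gas phase is 9.6 kcal/mol higher than counted from the separated molecules. Keep basis-set superposition in mind: with a double-zeta basis, partners that sit close use each other's basis functions, so the complex and the saddle point both come out a few kcal/mol too low relative to the separated molecules.

Next comes the method itself: what does each one give for one and the same saddle point?

The barrier in electronic energy above the separated molecules in the gas phase, always with the saddle point and the minima on both sides as optimised at B3LYP-D3(BJ)/def2-SVP, comes to 13.6 kcal/mol at B3LYP-D3(BJ)/def2-SVP, 19.7 kcal/mol at M06-2X/6-311+G(d,p), 13.7 kcal/mol at PBE0-D3(BJ)/def2-SVP, 18.0 kcal/mol at ωB97X-D/def2-SVP and 19.5 kcal/mol at ωB97M-V/def2-TZVP.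

Each of the other methods can also be held against the method of the geometry. In electronic energy in the gas phase, the change from B3LYP-D3(BJ)/def2-SVP to M06-2X/6-311+G(d,p)//B3LYP-D3(BJ)/def2-SVP raises the barrier, counted from the separated molecules, by 6.1 kcal/mol. In the next pairing, in electronic energy in the gas phase, the change from B3LYP-D3(BJ)/def2-SVP to PBE0-D3(BJ)/def2-SVP//B3LYP-D3(BJ)/def2-SVP moves the barrier, counted from the separated molecules, by 0.1 kcal/mol: the two values count as about the same. In the third pairing, in electronic energy in the gas phase, the change from B3LYP-D3(BJ)/def2-SVP to ωB97X-D/def2-SVP//B3LYP-D3(BJ)/def2-SVP raises the barrier, counted from the separated molecules, by 4.4 kcal/mol.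

What does a continuum medium around the molecules do to this barrier? Going from the gas phase to a conductor-like polarizable continuum model of acetonitrile at B3LYP-D3(BJ)/def2-SVP, in electronic energy, raises the barrier, counted from the separated molecules, by 1.8 kcal/mol. In turn, going from the gas phase to the SMD (solvation model based on density) continuum model of acetonitrile at B3LYP-D3(BJ)/def2-SVP, in electronic energy, moves the barrier, counted from the separated molecules, by 0.7 kcal/mol: the two values count as about the same. Last, going from the gas phase to the SMD (solvation model based on density) continuum model of toluene at B3LYP-D3(BJ)/def2-SVP, in electronic energy, moves the barrier, counted from the separated molecules, by 0.2 kcal/mol: the two values count as about the same.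

Where does the step lead? The step has a reaction energy that comes to -65.0 kcal/mol between the minima at the two ends of the path, in electronic energy at ωB97M-V/def2-TZVP//B3LYP-D3(BJ)/def2-SVP in the gas phase. The path shows a reaction energy that comes to -62.7 kcal/mol between the minima at the two ends of the path, in electronic energy at B3LYP-D3(BJ)/def2-SVP in the gas phase.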